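Question: what does the step `C[C:5]#[N+:4][CH-:1]/[CH:3]=[C:8](/c1ccccc1)[CH3:2]>>C/[CH:5]=[N:4]/[CH:1]=[CH:3]\[C:8](c1ccccc1)=[CH2:2]` change in its atoms and bonds, and where does its outcome stand in its class?

In the reactant, C5 carries a methyl group and is triply bonded to N4, while C8 carries a phenyl group, the methyl carbon C2 and the vinyl carbon C3. As drawn, from left to right, this step is a [1,6] shift of hydrogen from a methyl group, cis to the dipole on the far carbon of the vinyl group, to the nitrile carbon of a C-vinyl nitrile ylide, giving a 2-azatriene.

The reactant is a nitrile ylide, drawn with a formal positive charge on N4 and a formal negative charge on C1. H2 is one of the three hydrogens on C2, and C5 bears no hydrogen. The H2-C5 bond forms and the H2-C2 bond breaks: H2 passes from C2 to C5. C2-C8 rises to a double bond, and C2 becomes a methylene end on the carbon that bears the phenyl group. C8-C3 drops to a single bond. C3-C1 rises to a double bond between two carbons that each bear one hydrogen. The carbon-nitrogen triple bond of the reactant is drawn as a double bond in the product, where C5 bears the former H2 beside its methyl group. The product is an uncharged open chain of six atoms, running from C5 through N4, C1, C3 and C8 to C2, with three double bonds.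

Each reaction energy is taken between the reactant and the product, each at its lowest located minimum; the geometries come from B3LYP-D3(BJ)/def2-SVP and stay the same at both levels; all energies are electronic energies in the gas phase. At B3LYP-D3(BJ)/def2-SVP this step's reaction energy is -19.0 kcal/mol; at ωB97M-V/def2-TZVP it is -25.9 kcal/mol, a shift of -6.9 kcal/mol. Among the 166 steps counted for this class, the median shift is -4.0 kcal/mol and eight of ten fall between -5.5 kcal/mol and -2.6 kcal/mol; this step, one of those counted, lies under that span. For a further step of this class, the class's rule gives that step's reaction energy at ωB97M-V/def2-TZVP as the one at B3LYP-D3(BJ)/def2-SVP less 4.0 kcal/mol, allowing 1.5 kcal/mol (how far that span reaches from its median); such a margin covers the move from one level to the other and says nothing of the error left at the second. Worked on this step, -19.0 kcal/mol less 4.0 kcal/mol makes -23.0 kcal/mol; at ωB97M-V/def2-TZVP the calculation gives -25.9 kcal/mol, 2.9 kcal/mol away, outside the margin; without the median shift the two values lie 6.9 kcal/mol apart.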